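How high is the barrier when the benzene ring of this imidazole swings through the plane of the imidazole ring? The case is this one: `COc1ccc2cc(-c3c(-c4ccncc4)[n:8][c:6](-[c:9]4[c:1]([CH3:7])cc(S(C)(=O)=O)c[cH:5]4)[n:3]3[CH3:4])ccc2c1`. What happens here is the passage of two joined aromatic rings through one plane.

The imidazole ring holds a methoxynaphthalene group on the carbon bonded to N3 and a pyridine ring, joined through its carbon opposite the nitrogen, on the carbon bonded to N8. C6 lies between the ring nitrogens and carries the benzene ring through C9, and a methylsulfonyl group sits on the benzene carbon opposite C9. The drawing marks C9-C6 as the moving bond, with four neighbours around it. Around C9-C6, C5 bears a hydrogen, C1 bears a methyl group, N8 is bare and N3 bears a methyl group. In the labels, H7 lies on the methyl group of C1, H5 on C5 and H4 on the methyl group of N3.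

The drawing leaves several matters open. Which atoms pass each other? How far from the plane do the rings stand at each end of the motion? Does the bond or the angle at C6 give way? How high is the barrier, and do the two minima differ in energy?

Going through the plane brings C1 past N8 and C5 past N3. Only this passage was computed, not the one that brings C1 past N3.

The geometry comes first. The twist about C9-C6 reads 4° at the transition state, against about 50° in the form it leaves and about 55° in the form it reaches. At the transition state the torsion angle C1-C9-C6-N3 comes to 176°. H7···N8 closes to 2.48 Å at the transition state, and at the transition state H5···H4 is down to 2.01 Å. C9-C6 is 1.48 Å at all three points. The angle C9-C6-N8 goes from 125° in the form it leaves to 123° at the transition state and to 125° in the form it reaches.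

The energies follow. Barriers are gas-phase electronic energies above the starting form. Trained on ωB97M-V/def2-TZVPD data, the neural network potential OrbMol v2 supplied geometries and energies; only one starting conformer was followed.

The forward passage carries a 6.3 kcal/mol barrier, set beside 4.9 kcal/mol for the reverse step. The second minimum sits 1.4 kcal/mol above the first.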